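`[N-:6]=[N+:4]=[O:1].COC(=O)O[CH:8]=[C:2](C)C`

One molecule offers two alkene carbons. C8 carries a hydrogen and the oxygen of a methyl carbonate group, and its neighbour C2 carries two methyl groups. The other molecule is a chain of three atoms, with O1 bonded to N4 and N4 bonded to N6; the formal positive charge stands on the central N4 and the formal negative charge on the terminal N6. The reaction as drawn is `[N-:6]=[N+:4]=[O:1].COC(=O)O[CH:8]=[C:2](C)C>>COC(=O)O[C@H:8]1[O:1][N:4]=[N:6][C:2]1(C)C`. The step drawn here, read from left to right, is a 1,3-dipolar cycloaddition of nitrous oxide to an alkene.

The labels say which atoms meet. O1-C8 and N6-C2 are the new bonds, and two bonds form. C8-C2 drops to a single bond, and O1-N4 drops to a single bond. The bond between N4 and N6 is drawn double in both structures. The product as drawn holds a ring of five atoms. In that ring O1 stands between N4 and C8, and N6 stands between N4 and C2. The methyl carbonate group stays on C8, and the two methyl groups stay on C2. What the drawing leaves open is the energy of the path and the way the two new bonds change along it.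

Now the calculation comes in. Unless the sentence names something else, read every energy as electronic energy at B3LYP-D3(BJ)/def2-SVP in the gas phase and every barrier as measured from the complex of the two partners. By bond order is meant the Wiberg bond order in the IAO basis.

Where does the transition state lie? The transition state is reached at 41% of the stretch of the path in which the bonds change. The atoms to look at there are O1 and C8, and N6 and C2. Once 41% of the stretch of the path in which the bonds change lies behind, the electronic energy at B3LYP-D3(BJ)/def2-SVP in the gas phase has come to 29.5 kcal/mol above the complex of the two partners; O1-C8 measures 2.12 Å (bond order 0.30), N6-C2 measures 2.01 Å (0.43).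

How far have the bond changes come at this saddle point? Judged by how far the bond changes have come at the transition state, 38% on average (under 40% early, over 60% late), the transition state is early; the per cent of the stretch says where it lies on the way, which is another measure.

How high is the climb to it? The calculation gives a 29.5 kcal/mol barrier in electronic energy above the complex of the two partners at B3LYP-D3(BJ)/def2-SVP in the gas phase. Beside that value stands a 33.2 kcal/mol barrier in electronic energy above the complex of the two partners at ωB97M-V/def2-TZVP//B3LYP-D3(BJ)/def2-SVP in the gas phase.

Do O1-C8 and N6-C2 change together or one after the other? Along the path N6-C2 changes before O1-C8. N6-C2 is half changed at 44% of the stretch of the path in which the bonds change, and O1-C8 is half changed at 59% of that stretch. The path has a single stage.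

Then the bonds to look at are again O1-C8 and N6-C2. Once 96% of the stretch of the path in which the bonds change lies behind, the electronic energy at B3LYP-D3(BJ)/def2-SVP in the gas phase has come to 0.0 kcal/mol above the complex of the two partners; O1-C8 measures 1.54 Å (bond order 0.86), N6-C2 measures 1.53 Å (0.92). The path goes on beyond the point at 96% of that stretch: the energy there is still 5.8 kcal/mol above the minimum at the product end of the path. For the step the calculation finds a -5.8 kcal/mol reaction energy in electronic energy between the minima at the two ends of the path at B3LYP-D3(BJ)/def2-SVP in the gas phase. With the geometries unchanged, a better level, ωB97M-V/def2-TZVP, gives this step a reaction energy of -13.7 kcal/mol.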